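What could the forecaster see, and what was out of reach? It had the two drawn molecules, `C=C[N:8]=[N+:7]=[N-:2]` and `[CH2:6]=[CH:1]N(C)C`, the product `C=C[N:8]1[CH2:6][C@@H:1](N(C)C)[N:2]=[N:7]1`, and the list of bonds that change. It had no energy, no length and no bond order. To fix the names: partner A is `C=C[N:8]=[N+:7]=[N-:2]`, which bears N2, N7 and N8, and partner B is `[CH2:6]=[CH:1]N(C)C`, which bears C1 and C6. As drawn, N8 bears the vinyl group and N2 is the terminal nitrogen; C1 bears the dimethylamino group and C6 is the methylene end. N8-C6 forms and N2-C1 forms, so a five-membered ring closes.

From these structures the forecaster reasoned that the dimethylamino group would push electron density toward C6. It expected C6 to act as the nucleophilic carbon in its approach to N8. The N8-C6 contact should therefore be the tighter one at the saddle point, the forecaster argued, and the N2-C1 contact should be the one left long. The forecaster thought that the vinyl group would make the three-nitrogen unit a somewhat readier taker of charge. It reasoned that amino-substituted alkenes should be among the quickest partners for such a unit, so that the climb should lie under that of a plain alkene. With a product expected to lie below the reactants and a long second contact, the forecaster judged that the saddle point would come early.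

What has to be known before anything else? The geometry of the saddle point itself. The optimised structure has the reacting atoms in a ring of five, with a single imaginary frequency of 373i cm-1. In that structure one finds N8-C6 measuring 2.07 Å at the transition state. On this contact: the forecast of 2.02 Å for N8-C6 is 0.05 Å shorter than the calculated value and counts as a hit. The other new bond appears as N2-C1 measuring 2.23 Å. The forecast of 2.40 Å for N2-C1 is 0.17 Å longer than the calculated value.

How far have the bonds come by then? A definition is needed here: the bond orders are of Wiberg's kind, in the IAO basis and the charges are IAO charges, at B3LYP-D3(BJ)/def2-SVP. By that count, N8-C6 has made 39% of its change in bond order at the transition state, and N2-C1 has made 33% of its change in bond order. The overall figure is this: on average the two forming bonds stand at 36% of their change in bond order. As to where the saddle point lies along the path, the blind forecast that the transition state would be early holds: the saddle point is early.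

Does charge pass between the molecules? In the calculation, partner B has given up 0.19 e of charge at the transition state.

How high is the climb, and from where is it counted? The convention comes before the value: energies are given in electronic energy at ωB97M-V/def2-TZVP//B3LYP-D3(BJ)/def2-SVP in the gas phase, unless something else is named, and a barrier is counted from the complex of the two partners. How does the choice of functional bear on it? The computed spread is as follows: on the geometries optimised at B3LYP-D3(BJ)/def2-SVP, the saddle point's and those of the minima on both sides, the barrier in electronic energy above the complex of the two partners in the gas phase comes to 21.3 kcal/mol at B3LYP-D3(BJ)/def2-SVP, 26.0 kcal/mol at M06-2X/6-311+G(d,p), 28.8 kcal/mol at M06-2X/def2-TZVP, 25.9 kcal/mol at ωB97X-D/6-311+G(d,p) and 27.0 kcal/mol at ωB97M-V/def2-TZVP. The end of the path is reached with a reaction energy in electronic energy between the minima at the two ends of the path at ωB97M-V/def2-TZVP//B3LYP-D3(BJ)/def2-SVP in the gas phase that comes to -23.6 kcal/mol. The reference calculation yields a 27.0 kcal/mol barrier in electronic energy above the complex of the two partners at ωB97M-V/def2-TZVP//B3LYP-D3(BJ)/def2-SVP in the gas phase. For the height, the blind forecast of 13.0 kcal/mol for the barrier in electronic energy above the complex of the two partners at ωB97M-V/def2-TZVP//B3LYP-D3(BJ)/def2-SVP in the gas phase lies 14.0 kcal/mol under the calculated value.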